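What do the drawn structures alone settle? The reactant `C#C[N@@H+:6]([O-:9])[CH:5]=C` has one nitrogen, N6, that carries four things: a hydrogen, an ethynyl group, the oxide oxygen O9 and the vinyl carbon C5. N6 is drawn with a positive formal charge and O9 with a negative one. C5 is the inner carbon of the vinyl group, doubly bonded to a terminal methylene. In the product `C#C[NH:6][O:9][CH:5]=C` both formal charges are gone, N6 keeps its hydrogen and its ethynyl group, and O9 now stands between N6 and C5.

Two bonds account for the whole difference. C5-O9 forms. N6-C5 breaks. The bond between N6 and O9 is drawn single on both sides, so the vinyl group moves from the nitrogen to the neighbouring oxygen, and the three reacting atoms N6, O9 and C5 make up a ring of three atoms at the transition state.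

That is all the drawing tells. A sceptic has to ask the rest. Does the path pass through any stopping place? Where on it does the transition state lie? How long are the two changing bonds there, and how much bonding does each carry? How high is the climb, and does the answer depend on the method?

Some conventions are needed for any of this. On the energies: unless something else is named, an energy here is an electronic energy at B3LYP-D3(BJ)/def2-SVP in the gas phase, and a barrier is counted from the minimum at the reactant end of the path. On the bonding, bond orders are Wiberg bond orders in the IAO basis.

On the matter of a stopping place, the path has a single stage.

Now to the reactant end of the changing stretch, where the thing to look at is the distance from O9 to C5 and the state of the bond that holds C5 to nitrogen. The calculation finds that 1% into the stretch of the path in which the bonds change, the electronic energy at B3LYP-D3(BJ)/def2-SVP in the gas phase stands at 13.8 kcal/mol above the minimum at the reactant end of the path; C5-O9 is 1.95 Å long (bond order 0.18), N6-C5 is 1.47 Å long (0.90).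

Next, the same two bonds at the top of the path. Where is that top? According to the calculation, the transition state lies at 32% of the stretch of the path in which the bonds change, and judged by how far the bond changes have come, the transition state is early. What do the three ring atoms look like at that place? The calculation finds that 32% into the stretch of the path in which the bonds change, the electronic energy at B3LYP-D3(BJ)/def2-SVP in the gas phase stands at 24.6 kcal/mol above the minimum at the reactant end of the path; C5-O9 is 1.71 Å long (bond order 0.47), N6-C5 is 1.58 Å long (0.66).

When does each bond reach the midpoint of its change? The calculation says that C5-O9 is half changed at 38% of the stretch of the path in which the bonds change, and that N6-C5 is half changed at 47% of that stretch.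

What remains is the height itself. The calculation gives a barrier of 24.6 kcal/mol in electronic energy above the minimum at the reactant end of the path at B3LYP-D3(BJ)/def2-SVP in the gas phase. Is that figure tied to one method? On the same geometries a second method gives a barrier of 27.8 kcal/mol in electronic energy above the minimum at the reactant end of the path at ωB97M-V/def2-TZVP//B3LYP-D3(BJ)/def2-SVP in the gas phase.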